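Notes to self on the addition of an imine nitrogen to a plain alkyne. The forecaster thought at once of a nucleophilic attack, with the nitrogen lone pair going to one alkyne carbon. As drawn, the reaction is `[NH:8]=[CH2:1].[CH:6]#[CH:9]>>[H]/[C-:6]=[CH:9]/[NH+:8]=[CH2:1]`. The bond N8-C9 forms, no proton moves, and nothing breaks. The drawn product `[H]/[C-:6]=[CH:9]/[NH+:8]=[CH2:1]` carries a formal positive charge on N8 and a formal negative charge on C6.

The forecaster reasoned that a carbanion on C6 would have nothing to spread its charge over. It reasoned that with no surrounding medium to support separated charges the product should lie high above the neutral partners. The forecaster judged the imine nitrogen to be a weak nucleophile. It thought that an alkyne bearing only hydrogens would offer no group to take up the developing negative charge. Bending of the alkyne was expected to bring relief only once the new bond was almost made. The forecaster concluded that such a costly step should have a transition state looking like the product, that is, a late one. The nitrogen-carbon contact was expected to be short there, close to its final single-bond length. The barrier was expected to lie near the reaction energy itself.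

Now the calculation, starting with names: partner A is `[CH:6]#[CH:9]`, which bears C6 and C9, and partner B is `[CH2:1]=[NH:8]`, which bears C1 and N8. On the overall shape, the path runs in one stage, and the saddle point has a single imaginary frequency of 518i cm-1.

Geometry next. The optimised saddle point shows an N8-C9 distance of 1.82 Å at the transition state, against an N8-C9 distance of 1.44 Å at the product end of the path. On that distance, the blind forecast of 1.75 Å for N8-C9 at the transition state is 0.07 Å shorter than the calculated value and counts as a hit. Even so, the contact is further from its final single-bond length than the forecaster's wording suggested.

How far have the bonds come at that point? A convention is needed here: by bond order is meant the Wiberg bond order in the IAO basis, by charge the IAO charge, at B3LYP-D3(BJ)/def2-SVP. The new bond has an N8-C9 bond order of 0.51 at the transition state, and N8-C9 has covered 48% of the way to its product bond order. The alkyne bond stands at a C9-C6 bond order of 2.38, and the imine bond at a C1-N8 bond order of 1.96. The blind forecast that the transition state would be late does not hold: the transition state is central.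

Where does the charge go? In the calculation partner B has given up 0.33 e of charge at the transition state, and partner A has taken up 0.33 e of charge at the transition state. On the attacking atom the computed values are -0.39 e on N8 at the reactant end of the path and -0.21 e on N8 at the transition state. The carbon that is attacked carries -0.20 e on C9 at the reactant end of the path and -0.15 e on C9 at the transition state. For the frontier orbitals, the gap from the HOMO of partner A to the LUMO of partner B at B3LYP-D3(BJ)/def2-SVP, 7.6 eV, is smaller than the gap from the HOMO of partner B to the LUMO of partner A at B3LYP-D3(BJ)/def2-SVP, 8.3 eV.

Now energies, with the convention noted once for later reading: energies are given in electronic energy at ωB97M-V/def2-TZVP//B3LYP-D3(BJ)/def2-SVP in the gas phase, unless something else is named, and a barrier is counted from the complex of the two partners. What does it cost to bring each partner into its shape at the saddle point? Here the electronic distortion energy of partner B at B3LYP-D3(BJ)/def2-SVP in the gas phase, 2.6 kcal/mol, is smaller than that of partner A, 29.5 kcal/mol. Set against this cost is an electronic interaction energy of -5.8 kcal/mol between the two distorted partners at the transition state at B3LYP-D3(BJ)/def2-SVP in the gas phase. The two ends of the path are separated by a reaction energy of 29.2 kcal/mol in electronic energy between the minima at the two ends of the path at ωB97M-V/def2-TZVP//B3LYP-D3(BJ)/def2-SVP in the gas phase. A check with another functional on the same structures returns a barrier of 35.9 kcal/mol in electronic energy above the complex of the two partners at M06-2X/def2-TZVP//B3LYP-D3(BJ)/def2-SVP in the gas phase. The value to keep in these notes is a barrier of 35.1 kcal/mol in electronic energy above the complex of the two partners at ωB97M-V/def2-TZVP//B3LYP-D3(BJ)/def2-SVP in the gas phase. Against this number, the blind forecast of 45.0 kcal/mol for the barrier in electronic energy above the complex of the two partners at ωB97M-V/def2-TZVP//B3LYP-D3(BJ)/def2-SVP in the gas phase lies 9.9 kcal/mol over the calculated value. At this level the calculated barrier lies further above the reaction energy than the forecaster expected.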